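Bonds to make and break, by label, in `C[C:6](C)([O:1]O)[C:7](O)=[O:8]>>C[C:6]1(C)[O:8][C@:7]1(O)[O:1]O`: C7-O1 and C6-O8 to make, C6-O1 to break. The steps of one class all share one pattern of changing bonds between the same elements; in this step two carbon-oxygen bonds form, a carbon-oxygen bond breaks and a carbon-oxygen double bond becomes a single bond; the members are steps that start from one molecule, taken from two public data sets and computed anew. The sorting looks at the changing bonds and at which of them share an atom, at nothing beyond in the molecule; the members hold up to 10 non-hydrogen atoms. The reactant is a carboxylic acid with a hydroperoxy group on the carbon next to the acid carbon. That neighbouring carbon is C6: it carries two methyl groups, C7, and the hydroperoxy group, bound through O1. C7 is the acid carbon, with a hydroxy group and its double bond to O8. The molecule is open-chain and neutral. Read off the labels, the new bond at O1 hands the hydroperoxy group from C6 over to C7, and the carbonyl oxygen O8 takes up the place on C6 that O1 gives up. C7-O8 drops to a single bond. At the saddle point the reacting atoms C6, O1, C7 and O8 form a ring of four atoms. The product is an epoxide, with a new three-membered ring of C6, C7 and O8. C6 now bears O8 beside its two methyl groups. C7 now bears three oxygens: O8 in the ring, the hydroxy oxygen, and O1 of the hydroperoxy group, and it is drawn as a stereocentre. On geometries from B3LYP-D3(BJ)/def2-SVP throughout: electronic energies in the gas phase, with barriers from the minimum at the reactant end of the path. 67.7 kcal/mol at B3LYP/def2-SVP, 67.9 kcal/mol at B3LYP-D3(BJ)/def2-SVP: this step's barrier moves by +0.2 kcal/mol between the two. Eight of ten of the 72 steps of its class computed alike show a move between -0.8 kcal/mol and +0.4 kcal/mol, with a median of -0.2 kcal/mol: this step lies inside that span. A small median move, -0.2 kcal/mol: the allowance is what to mind; the barrier at B3LYP-D3(BJ)/def2-SVP of a next step computed alike is estimated by its barrier at B3LYP/def2-SVP with the class's median added, give or take 0.6 kcal/mol: eight of ten or more of the counted steps lay inside. With nothing added this step's barriers at B3LYP/def2-SVP and at B3LYP-D3(BJ)/def2-SVP lie 0.2 kcal/mol apart; once the median is added the distance is 0.4 kcal/mol (the sum: 67.5 kcal/mol): within the allowance; here the barrier at B3LYP/def2-SVP taken as it is lies nearer than the sum. This step is one of the 72 steps counted.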